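I start with the drawing, `C[C:6](=[O:7])[C@H:1](c1cccnc1)[SiH3:9]`. C1 carries the silyl group, a pyridine ring and one hydrogen. C6 sits next to it. C6 carries a methyl group and the carbonyl oxygen O7. So silicon stands on carbon, and an oxygen lies close by along the chain.

I write out the first path, the E-alkene path: `C[C:6](=[O:7])[C@H:1](c1cccnc1)[SiH3:9]>>C/[C:6]([O:7][SiH3:9])=[CH:1]\c1cccnc1`. Then the second, the Z-alkene path, drawn from the mirror image, though either enantiomer can take either path: `C[C:6](=[O:7])[C@@H:1](c1cccnc1)[SiH3:9]>>C/[C:6]([O:7][SiH3:9])=[CH:1]/c1cccnc1`. Same bonds on both. Si9-O7 forms. Si9-C1 breaks. C1-C6 rises to a double bond. C6-O7 drops to a single bond. The silyl group moves from carbon to oxygen, and a silyl enol ether results. I commit to that.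

What tells the paths apart is the geometry of the new double bond. In the E-alkene the pyridine ring and O7 lie on opposite sides. In the Z-alkene they lie on the same side.

The forecaster reasoned that the fork would be settled by where the pyridine ring ends up. On the E-alkene path the ring would stand beside the methyl group. On the Z-alkene path it would stand beside O7 and the bridging silyl group. The forecaster thought that the bridging silyl group would be a worse neighbour for the ring than the methyl group. It reasoned that the ring could twist clear of a methyl group with more ease than clear of a silyl unit tied into the cycle. The forecaster expected that the E-alkene path would have the lower barrier. It guessed a figure for the gap as well.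

The level here is ωB97M-V/def2-TZVP//B3LYP-D3(BJ)/def2-SVP in the gas phase and the kind of energy electronic energy, save where another is named; a barrier is measured from the reactant at its lowest located minimum. On the ordering of the two barriers, the blind forecast that the E-alkene path would have the lower barrier holds: the barrier in electronic energy above the reactant at its lowest located minimum at ωB97M-V/def2-TZVP//B3LYP-D3(BJ)/def2-SVP in the gas phase on the Z-alkene path, 29.0 kcal/mol, is higher than that on the E-alkene path, 24.0 kcal/mol. The blind forecast of 1.5 kcal/mol for the gap by which the E-alkene path would lie below the other, both barriers taken in electronic energy above the reactant at its lowest located minimum at ωB97M-V/def2-TZVP//B3LYP-D3(BJ)/def2-SVP in the gas phase, came out 3.5 kcal/mol too small.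

I pin the two paths against each other now. In the calculation, the barrier in electronic energy above the reactant at its lowest located minimum at ωB97M-V/def2-TZVP//B3LYP-D3(BJ)/def2-SVP in the gas phase of the Z-alkene path lies 5.0 kcal/mol above that of the E-alkene path. The E-alkene path is favoured over the Z-alkene path, of the paths computed.

I still want to see the transition states themselves. The bond orders are of Wiberg's kind, in the IAO basis and the charges are IAO charges, at B3LYP-D3(BJ)/def2-SVP. One transition state shows Si9-O7 at 1.94 Å and Si9-C1 at 2.25 Å at the E-alkene transition state. The other shows Si9-O7 at 1.94 Å and Si9-C1 at 2.30 Å at the Z-alkene transition state.

How far has each bond come? Si9-C1 and Si9-O7 are about equally far along at the E-alkene transition state, and at the Z-alkene transition state, Si9-C1 and Si9-O7 are about equally far along. Where does each one stand on the way from reactant to product? The transition state is central in both paths.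

Now I sort what is shared from what is separate. The two paths are about the same in the Si9-O7 distance, the charge on C1 and the charge on O7, all at the transition state. The separate part begins with the bond that breaks, and Si9-C1 at the Z-alkene transition state, 2.30 Å, is longer than that bond at the E-alkene transition state, 2.25 Å. Then the silicon atom: the charge on Si9 at the E-alkene transition state, 0.74 e, is more negative than that at the Z-alkene transition state, 0.77 e.

What about the products? The reaction energy in electronic energy between the reactant and the product, each at its lowest located minimum at ωB97M-V/def2-TZVP//B3LYP-D3(BJ)/def2-SVP in the gas phase on the E-alkene path, -9.6 kcal/mol, and that on the Z-alkene path, -10.1 kcal/mol, are about the same.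

One more look at the two barriers, now with the method that made the geometries. The barrier in electronic energy above the reactant at its lowest located minimum at B3LYP-D3(BJ)/def2-SVP in the gas phase on the Z-alkene path, 32.0 kcal/mol, is higher than that on the E-alkene path, 26.8 kcal/mol.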